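Bonds to track in `Fc1c(F)c(F)c([C:1]#[CH:9])c(F)c1F.C[BH:2]C>>C[B:2](C)[C:1](c1c(F)c(F)c(F)c(F)c1F)=[CH2:9]`: C1-B2 and C9-H2 form, B2-H2 breaks. The step drawn here, read from left to right, is a hydroboration of an alkyne by a free monomeric borane, boron and hydrogen adding to one side over four centres. Reading the drawing: C1 carries the ring with its five fluorine atoms, C9 is the terminal carbon with its own hydrogen, and B2 carries two methyl groups plus H2. On the product side boron sits on C1, the carbon that bears the ring, and H2 has gone to C9, which then holds two hydrogens. C1-C9 is drawn triple on the left and double on the right. The four atoms to keep an eye on are C1, C9, B2 and H2.

Two things to settle for myself before any number. How high is this saddle point, and does that height stay put when the kind of energy changes? And from where is it counted, with two molecules coming in: from the two apart, or from the complex they form? Note to self: everything in these notes concerns one saddle point, and only the accounting moves.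

House convention: unless the sentence names something else, read every energy as electronic energy at ωB97M-V/def2-TZVP on geometries from B3LYP-D3(BJ)/def2-SVP in the gas phase and every barrier as measured from the separated molecules.

The ladder of energies starts here: the calculation finds a barrier of 4.3 kcal/mol at ωB97M-V/def2-TZVP//B3LYP-D3(BJ)/def2-SVP in the gas phase, in electronic energy, above the separated molecules. The next rung is zero-point energy, where the step carries a barrier of 6.2 kcal/mol at ωB97M-V/def2-TZVP//B3LYP-D3(BJ)/def2-SVP in the gas phase, in electronic energy with zero-point energy, above the separated molecules. The barrier, counted from the separated molecules, rises by 1.9 kcal/mol when electronic energy with zero-point energy takes the place of electronic energy at B3LYP-D3(BJ)/def2-SVP in the gas phase.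

The enthalpy of activation is the enthalpy difference between the transition state and the reactants, with thermal energy and the pressure-volume term included beside the electronic and zero-point parts. For this step the computed figure is a barrier of 5.3 kcal/mol at ωB97M-V/def2-TZVP//B3LYP-D3(BJ)/def2-SVP in the gas phase, in enthalpy, above the separated molecules.

Free energy is the next rung, and with it the step stands at a barrier of 18.3 kcal/mol at ωB97M-V/def2-TZVP//B3LYP-D3(BJ)/def2-SVP in the gas phase, in free energy (harmonic, 1 atm), above the separated molecules. The barrier, counted from the separated molecules, rises by 14.0 kcal/mol when free energy (harmonic, 1 atm) takes the place of electronic energy at B3LYP-D3(BJ)/def2-SVP in the gas phase. Changing the treatment of the low modes brings a barrier of 18.9 kcal/mol at ωB97M-V/def2-TZVP//B3LYP-D3(BJ)/def2-SVP in the gas phase, in free energy (low modes after Grimme, 1 atm), above the separated molecules. Last comes the standard state: the harmonic treatment now shows a barrier of 16.4 kcal/mol at ωB97M-V/def2-TZVP//B3LYP-D3(BJ)/def2-SVP in the gas phase, in free energy (harmonic, 1 M), above the separated molecules, and the low-mode treatment shows a barrier of 17.1 kcal/mol at ωB97M-V/def2-TZVP//B3LYP-D3(BJ)/def2-SVP in the gas phase, in free energy (low modes after Grimme, 1 M), above the separated molecules.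

Now the zero. Everything so far starts from the separated molecules. The minimum at the reactant end of the path is the complex of the two partners, and counting from there puts the step at a barrier of 9.1 kcal/mol at ωB97M-V/def2-TZVP//B3LYP-D3(BJ)/def2-SVP in the gas phase, in electronic energy, above the complex of the two partners. From that same minimum, free energy gives a barrier of 12.0 kcal/mol at ωB97M-V/def2-TZVP//B3LYP-D3(BJ)/def2-SVP in the gas phase, in free energy (harmonic, 1 atm), above the complex of the two partners. With the low modes treated differently, the step has a barrier of 11.2 kcal/mol at ωB97M-V/def2-TZVP//B3LYP-D3(BJ)/def2-SVP in the gas phase, in free energy (low modes after Grimme, 1 atm), above the complex of the two partners.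

How far apart do the two zeros lie? Counted from the complex of the two partners the barrier in electronic energy at B3LYP-D3(BJ)/def2-SVP in the gas phase is 6.3 kcal/mol higher than counted from the separated molecules. One caution: in a basis of this size each partner borrows the other's basis functions once the two are close, which lowers the complex and the transition state by a few kcal/mol against the separated molecules (basis-set superposition).

That leaves the question of where the step leads. The step has a -47.7 kcal/mol reaction energy at ωB97M-V/def2-TZVP//B3LYP-D3(BJ)/def2-SVP in the gas phase, in electronic energy, between the minima at the two ends of the path. The path shows a -48.5 kcal/mol reaction energy at B3LYP-D3(BJ)/def2-SVP in the gas phase, in electronic energy, between the minima at the two ends of the path.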